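We draw `O[c:3]1[cH:2]c[nH:13][cH:8]1>>O[C@H:3]1[C-:2]=C[NH:13][CH+:8]1` on the left of the board and `C[CH:1]1O[C:4](N)=[CH:6][C:5]1=[O:14]>>C[CH:1]1O[C:4]1(N)[CH:6]=[C:5]=[O:14]` on the right. Between the hydrogen shift from carbon to carbon in the hydroxypyrrole and the ring contraction of the aminofuranone to an epoxide with a ketene arm, does the gap between the two barriers move when we go from electronic energy to free energy, and by how much?

We begin on the left, with the first reaction. The reactant is a pyrrole: a five-membered ring of four carbons and one nitrogen, with a hydroxyl group on one carbon. We write it again, `O[c:3]1[cH:2]c[nH:13][cH:8]1`, and go round the ring. C3 is the carbon with the hydroxyl group. One of its ring neighbours is C2, which holds H2. The other is C8, which holds a hydrogen of its own and is joined to N13. N13 has its own hydrogen, and the one unlabelled ring carbon lies between N13 and C2. We count five bonds to hydrogen in this molecule: one on oxygen, one on nitrogen and three on ring carbons.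

H2 steps from one ring carbon to its neighbour: C2-H2 breaks and C3-H2 forms. C3-C8 drops to a single bond. In the product `O[C@H:3]1[C-:2]=C[NH:13][CH+:8]1` C3 now has four single bonds, to the hydroxyl oxygen, to the former H2, to C2 and to C8, and it is drawn as a stereocentre. C2 has no hydrogen left, keeps its double bond to the unlabelled carbon and is drawn with a formal negative charge. C8 is drawn with a formal positive charge, next to N13. The ring is still there and still has five members; what is new is a saturated carbon in it and a pair of opposite formal charges.

Now the right of the board, the second reaction. The reactant is also a five-membered ring, this time with one oxygen in it, and it bears a methyl group, an amino group and a ketone. In `C[CH:1]1O[C:4](N)=[CH:6][C:5]1=[O:14]` C1 is the ring carbon with the methyl group and one hydrogen; it is joined to the ring oxygen and to C5. C5 is the carbonyl carbon, with O14 on it. C6 has one hydrogen and is joined to C5 by a single bond and to C4 by a double bond. C4 bears the amino group and is joined to the ring oxygen. Seven bonds to hydrogen stand in this molecule: three in the methyl group, two in the amino group, one on C1 and one on C6.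

C1-C5 breaks and C1-C4 forms. C1 lets go of the carbonyl carbon and takes hold of the carbon with the amino group. C4-C6 drops to a single bond and C5-C6 rises to a double bond. In the product `C[CH:1]1O[C:4]1(N)[CH:6]=[C:5]=[O:14]` C1, the ring oxygen and C4 make an epoxide, and C4 still bears the amino group. C4 also bears the chain C6, C5, O14, now a ketene: C5 has a double bond on either side. All seven hydrogens stay on the atoms where they began.

Both start from a five-membered ring with one heteroatom in it, both move one group from a ring carbon to another ring carbon, and in both nothing leaves. They part in much else. On the left the ring stays and formal charges appear; on the right the ring is cut down to an epoxide, a ketene appears, and every atom is drawn neutral. On the left the wandering group is a hydrogen atom; on the right it is a carbon with its methyl group. The substituents differ too: a hydroxyl group there, an amino group, a methyl group and a ketone here. Read off the two drawings, one or more of the bonds that form or break in the first reaction end at a hydrogen atom, in the second reaction none does; both start from one molecule and end as one.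

Each barrier is counted from the minimum at the reactant end of the path; all stand at ωB97M-V/def2-TZVP on geometries from B3LYP-D3(BJ)/def2-SVP in the gas phase. Temperature 298.15 K; zero-point and thermal terms from a frequency calculation at B3LYP-D3(BJ)/def2-SVP. From electronic energy to free energy, the first reaction's barrier in kcal/mol reads 79.7 (electronic energy), 77.1 (zero-point energy added), 76.7 (enthalpy), 77.3 (free energy, harmonic, 1 atm), 77.3 (free energy, low modes after Grimme, 1 M). The second reaction's barrier in kcal/mol: electronic energy 76.4; with zero-point energy 73.7; enthalpy 73.7; free energy (harmonic, 1 atm) 73.8; free energy (low modes after Grimme, 1 M) 73.8. Moving the standard state from 1 atm to 1 M leaves both free-energy barriers as they are: in each reaction one species goes in and one saddle point comes out. The low modes' treatment after Grimme moves the first reaction's barrier by 0.0 and the second's by 0.0 kcal/mol in the last step, apart from the standard state.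

For the hydrogen shift set against the ring contraction, counted as the first reaction's barrier less the second's, the gap is +3.3 kcal/mol in electronic energy and +3.5 kcal/mol in free energy (low modes after Grimme, 1 M): it has moved by no more than 1.0 kcal/mol. Hydrogen moves in one drawing and stays on its atom in the other, and adding zero-point energy moves the first reaction's barrier by -2.6 and the second's by -2.7 kcal/mol: about the same step in both. Counting bonds to hydrogen off the drawings, with C2-H2 the one that breaks in the pyrrole, the first reaction has five modes above 2,500 cm-1 in the reactant and four at the saddle point; the second has seven and seven; in both the first count equals the number of bonds to hydrogen atoms. In the ring contraction every bond to hydrogen stands on both sides of the arrow, in the hydrogen shift C2-H2 breaks, and the modes above 2,500 cm-1 move the first reaction's barrier by -5.0 and the second's by -0.3 kcal/mol: the first reaction's part is the lower by 4.7 kcal/mol; all other modes together move the first's by +2.4 and the second's by -2.4 kcal/mol. Set beside other pairs of a hydrogen shift and a change of the carbon skeleton, this pair's two zero-point steps are about the same; in 79 of 100 pairs of this kind the zero-point step is the lower where a hydrogen is among the atoms whose bonds form or break. We place the shift of H2 from C2 to C3 in its own family: among the 830 reactions from one molecule, where a hydrogen goes from carbon to carbon, the zero-point step has a median of -3.7 and its first and last tenth at -5.2 and -2.7 kcal/mol: the first reaction's, -2.6 kcal/mol, lies above the last. The ring contraction has a family too: the second reaction's zero-point step, -2.7 kcal/mol, lies between the first and the last tenth of the 2,894 reactions from one molecule with no hydrogen among the atoms whose bonds form or break, whose changing bonds close a ring of four: median -1.9, first and last tenth -3.3 and -0.8 kcal/mol.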